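What has to be made and broken in this step, `CC(=O)[N-:3][N+:4](C)=[CH2:8].C/[CH:5]=[CH:1]/[N+](=O)[O-]>>CC(=O)[N:3]1[N:4](C)[CH2:8][C@H:5](C)[C@H:1]1[N+](=O)[O-]`, and what does its barrier come to?

The step drawn here, read from left to right, is a 1,3-dipolar cycloaddition of an azomethine imine to an alkene.

Two bonds have to be made: C8-C5 and N3-C1. C8-N4 drops to a single bond, and C5-C1 drops to a single bond. Nothing leaves either molecule: every atom of both reappears in the one product.

Now let us take the molecules one at a time. One of them, `CC(=O)[N-:3][N+:4](C)=[CH2:8]`, has a chain of three reacting atoms, N3, N4 and C8, and it forms its new bonds at the two ends of that chain. N3 carries the formal negative charge and bears an acetyl group, joined through the carbonyl carbon. N4 carries the formal positive charge and bears a methyl group; it is singly bonded to N3 and doubly bonded to C8. C8 is a methylene end with two hydrogens.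

The other molecule, `C/[CH:5]=[CH:1]/[N+](=O)[O-]`, is an alkene whose two double-bonded carbons are C5 and C1. C5 bears a methyl group and one hydrogen, and C1 bears a nitro group and one hydrogen. The methyl and nitro groups are drawn trans across the double bond.

The product, `CC(=O)[N:3]1[N:4](C)[CH2:8][C@H:5](C)[C@H:1]1[N+](=O)[O-]`, holds a new five-membered ring. Its members are N3, N4, C8, C5 and C1. N3 and N4 are now neutral, and N3 still bears the acetyl group and N4 the methyl group. C1 and C5 are now stereocentres, each drawn with a defined configuration.

On geometries from B3LYP-D3(BJ)/def2-SVP throughout: electronic energies in the gas phase, with barriers from the complex of the two partners. Counted from the separated molecules this step's barrier at B3LYP-D3(BJ)/def2-SVP is 0.3 kcal/mol: the two first bind to a complex 6.6 kcal/mol below them, and it is from that complex that the climb to the saddle point starts; so the barriers here count from it. One caution: in a basis of this size each partner borrows the other's basis functions once the two are close, which lowers the complex and the transition state by a few kcal/mol against the separated molecules (basis-set superposition). From B3LYP-D3(BJ)/def2-SVP to B3LYP-D3(BJ)/def2-TZVP this step's barrier goes from 6.9 kcal/mol to 9.6 kcal/mol: by +2.7 kcal/mol. The 133 steps of its class computed alike show +2.3 kcal/mol in the median for that change, eight of ten between +1.6 kcal/mol and +2.9 kcal/mol: this step lies inside that span. A next step of this class computed alike: its barrier at B3LYP-D3(BJ)/def2-SVP plus the class's median, give or take 0.7 kcal/mol, is what to expect at B3LYP-D3(BJ)/def2-TZVP: it held in eight of ten or more of these steps. For this step the sum is 9.2 kcal/mol and the barrier at B3LYP-D3(BJ)/def2-TZVP 9.6 kcal/mol: 0.4 kcal/mol apart, within the allowance; taken as it is, the barrier at B3LYP-D3(BJ)/def2-SVP misses that at B3LYP-D3(BJ)/def2-TZVP by 2.7 kcal/mol; this step is one of the 133 steps counted.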